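Start with what is drawn. The reactant `O=[C:8](O)[C@@H:6](O)[C@H:3](O)[O:5]O` is a three-carbon chain. C8 is the carbon of a carboxylic acid group. Next to it sits C6, which carries a hydroxyl group. Then comes C3, which carries a hydroxyl group of its own and, through O5, a hydroperoxy group. The products are the enediol `O/[CH:3]=[CH:6]/O` and the peroxy acid `O=[C:8](O)[O:5]O`. So the hydroperoxy oxygen O5 has to move from one end of the chain to the other. C3-O5 breaks, C8-O5 forms, C6-C8 breaks, and C3-C6 rises to a double bond. The reacting atoms C3, C6, C8 and O5 form a ring of four atoms at the transition state.

What would one expect from these structures alone? The forecaster reasoned that a four-membered array is an awkward way to shift a group, so the barrier should not be small. It also thought that the hydroxyl group on C3 would help the carbon let go of O5, and that this help should offset part of the cost. The forecaster argued that O5 must loosen from C3 before it can bond to C8, so the C3-O5 change was expected to come before the C8-O5 change. The forecaster pictured a first stage of oxygen migration through the transition state and expected a second stage in which the carbon-carbon bond comes apart. The forecaster judged that the migrating oxygen would be roughly midway in its transfer at the transition state, so the transition state should sit in the middle of the path.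

Now the computed path, from the reactant end onward. Two conventions are needed for it: barriers are counted from the minimum at the reactant end of the path; unless something else is named they are given in electronic energy, in the gas phase, at B3LYP-D3(BJ)/def2-SVP. Also, by bond order is meant the Wiberg bond order in the IAO basis, by charge the IAO charge.

The thing to look at on the way up is O5 and its two carbon partners, with the carbon-carbon bond beside them. In the calculation, 26% into the stretch of the path in which the bonds change, the electronic energy at B3LYP-D3(BJ)/def2-SVP in the gas phase stands at 33.3 kcal/mol above the minimum at the reactant end of the path; C8-O5 is 1.88 Å long (bond order 0.29), C6-C8 is 1.55 Å long (0.89), C3-O5 is 1.82 Å long (0.62).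

Where is the top? The climb comes out as a barrier in electronic energy above the minimum at the reactant end of the path at B3LYP-D3(BJ)/def2-SVP in the gas phase that comes to 52.2 kcal/mol. A single-point energy on the same geometries yields a barrier in electronic energy above the minimum at the reactant end of the path at ωB97M-V/def2-TZVP//B3LYP-D3(BJ)/def2-SVP in the gas phase that comes to 53.3 kcal/mol. On the height of that climb: the blind forecast of 38.0 kcal/mol for the barrier in electronic energy above the minimum at the reactant end of the path at B3LYP-D3(BJ)/def2-SVP in the gas phase came out 14.2 kcal/mol too low.

As for the location of the top, the transition state lies at 59% of the stretch of the path in which the bonds change. The blind forecast that the transition state would be central does not hold: judged by how far the bond changes have come, the transition state is late.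

Beyond the top, the bond to watch is the one between C6 and the carboxyl carbon, next to the two bonds of O5. On the product side, 76% into the stretch of the path in which the bonds change, the electronic energy at B3LYP-D3(BJ)/def2-SVP in the gas phase stands at 46.7 kcal/mol above the minimum at the reactant end of the path; C8-O5 is 1.43 Å long (bond order 0.88), C6-C8 is 1.96 Å long (0.36), C3-O5 is 2.47 Å long (0.02).

Do the bonds change one after the other? For the carbon-carbon bond the computed path has an answer: along the path C6-C8 lags behind C3-O5. Likewise, along the path C8-O5 changes before C6-C8. That leaves the two bonds of O5, and for this pair the blind forecast that C3-O5 would change before C8-O5 along the path has the numbers leaning in its favour: the bond orders put C3-O5 slightly ahead, though not by enough on every measure for a firm call. Regarding the overall form of the path, the forecast that the path would run in two stages does not hold: the path runs in one stage.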